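Which bonds change in `CC(=O)/[CH:3]=[N+:6](/C)[O-:5].COC[N:4]=[CH2:7]>>COC[N:4]1[C@H:3](C(C)=O)[N:6](C)[O:5][CH2:7]1`, how far is the barrier of this step corrected, and what margin belongs to a further step of its class? The step drawn here, read from left to right, is a 1,3-dipolar cycloaddition of a nitrone to an imine. C3-N4 and O5-C7 are the two bonds that have to be made, and C3-N6 and N4-C7 each drop to a single bond. In the nitrone `CC(=O)/[CH:3]=[N+:6](/C)[O-:5]`, C3 carries a hydrogen and an acetyl group, N6 carries a methyl group and the formal positive charge, and O5, singly bonded to N6, carries the formal negative charge. The imine `COC[N:4]=[CH2:7]` has a methylene end at C7, and its N4 carries a methoxymethyl group. The product `COC[N:4]1[CH2:7][O:5][N:6](C)[C@H:3]1C(C)=O` contains a new five-membered ring of N4, C3, N6, O5 and C7, and it bears no formal charges. In that ring C3 is a stereocentre bonded to both nitrogens, and C7 is a methylene group between N4 and O5. Both barriers count from the separated molecules, at B3LYP-D3(BJ)/def2-SVP in the gas phase, with geometries and harmonic frequencies of that level; in this class two molecules meet at the saddle point. This step's numbers are for its exo transition state, which lies above the endo one. To the electronic barrier is added the change in zero-point energy, the energy that a molecule's vibrations keep even at absolute zero. +1.7 kcal/mol: that is the correction of this step, whose barrier is 9.6 kcal/mol in electronic energy and 11.3 kcal/mol with zero-point energy. 64 steps counted for the class: a median correction of +2.0 kcal/mol, four in five between +1.6 kcal/mol and +2.2 kcal/mol; this step's correction lies inside that range. For a further step of the class: its electronic barrier plus 2.0 kcal/mol, margin 0.4 kcal/mol: enough in at least four of five counted steps. The rule's answer for this step is 11.6 kcal/mol, the calculated barrier 11.3 kcal/mol; they part by 0.3 kcal/mol: inside the margin.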